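`C/[N+:5]([CH2-:1])=[CH:7]/[C:8](C)=O.C/[CH:3]=[CH:6]/[N+](=O)[O-]`

Notes on this step, for later use. Two molecules, and the reacting atoms carry different groups. In the first, C1 is a methylene end with the formal negative charge, bonded to N5, which has the formal positive charge and a methyl group. N5 is double-bonded to C7. C7 carries one hydrogen and the acetyl group, attached through C8, and that carbonyl stays intact in the drawing. In the second molecule, C3 has a methyl group and C6 has the nitro group, and a double bond joins C3 to C6.

Drawn out, the step is `C/[N+:5]([CH2-:1])=[CH:7]/[C:8](C)=O.C/[CH:3]=[CH:6]/[N+](=O)[O-]>>C[N:5]1[CH2:1][C@@H:6]([N+](=O)[O-])[C@H:3](C)[C@@H:7]1[C:8](C)=O`.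

The step drawn here, read from left to right, is a 1,3-dipolar cycloaddition of an azomethine ylide to an alkene.

Read from the drawing: two bonds form, C7-C3 and C1-C6. C3-C6 drops to a single bond, and so does N5-C7. The product as drawn has a five-membered ring with the nitrogen in it and the methyl group still on that nitrogen. Going round the ring from N5: C1, C6, C3, C7, and back to N5. The nitro group ends up on C6, beside C1, and the methyl group on C3, beside C7, which holds the acetyl group. The transition state on this path is endo, with the nitro group as reference group, and has the acetyl carbonyl s-cis to the N5-C7 double bond. Open still: where the transition state lies, and how the two new bonds time their change.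

What follows is electronic energy at B3LYP-D3(BJ)/def2-SVP in the gas phase, with each barrier counted from the complex of the two partners, wherever nothing else is named. Bond orders are Wiberg bond orders in the IAO basis.

Take the two carbon pairs, C7 with C3 and C1 with C6: at 3% of the stretch of the path in which the bonds change, the electronic energy at B3LYP-D3(BJ)/def2-SVP in the gas phase is 1.9 kcal/mol above the complex of the two partners, with C7-C3 at 2.73 Å (bond order 0.10), C1-C6 at 2.73 Å (0.07).

Where does the transition state lie? The transition state comes at 41% of the stretch of the path in which the bonds change. The climb to the transition state comes out as a barrier of 6.2 kcal/mol at B3LYP-D3(BJ)/def2-SVP in the gas phase, in electronic energy, above the complex of the two partners. Beside that stands a barrier of 8.1 kcal/mol at ωB97M-V/def2-TZVP//B3LYP-D3(BJ)/def2-SVP in the gas phase, in electronic energy, above the complex of the two partners.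

How far have C7-C3 and C1-C6 come at the transition state? At the transition state the two forming bonds stand, on average, at 31% of their change in bond order; under 40% counts as early and over 60% as late, so it is early; the per cent of the stretch measures something else, the place on the way.

Do C7-C3 and C1-C6 change together or one after the other? Along the path C7-C3 and C1-C6 change together. The path runs in one stage.

Next stop, the same two carbon pairs, C7 with C3 and C1 with C6: at 74% of the stretch of the path in which the bonds change, the electronic energy at B3LYP-D3(BJ)/def2-SVP in the gas phase is 7.7 kcal/mol below the complex of the two partners, with C7-C3 at 1.92 Å (bond order 0.73), C1-C6 at 1.88 Å (0.73).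

The path goes on beyond the point at 74% of that stretch: the energy there is still 28.9 kcal/mol above the minimum at the product end of the path. The step has a -36.6 kcal/mol reaction energy at B3LYP-D3(BJ)/def2-SVP in the gas phase, in electronic energy, between the minima at the two ends of the path. For steps of this kind the more reliable ωB97M-V/def2-TZVP puts the reaction energy about 9 kcal/mol lower than B3LYP-D3(BJ)/def2-SVP does, which would make it about -46 kcal/mol for this step.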